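Problem. The four-membered ring ketone `C[C@H]1NCC1=O` opens to the open-chain aldehyde `C=CNCC=O` in one step, written with labels as `O=[C:5]1CN[C@@H:4]1[CH3:6]>>O=[CH:5]CN[CH:4]=[CH2:6]`. How high is the barrier of this step, and where does the saddle point stand between the two sides? The convention for the answer is this: unless something else is named, an energy here is an electronic energy at B97-D3/def2-mSVP in the gas phase, and a barrier is counted from the reactant as the data set optimised it. The energies at B97-D3/def2-mSVP are those of the data set of Grambow, Pattanaik and Green; the set checked that the motion of the imaginary mode fits the bonds that change and reports no path followed down from the saddle point; bond orders, charges and any energy named at B3LYP-D3(BJ)/def2-SVP are ours, on the data set's geometries.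

Solution. The drawn structures fix the bookkeeping. In the reactant, C5 is the carbonyl carbon of the ring, and C4 is its ring neighbour. C4 carries the ring nitrogen and the methyl carbon C6, and H6 is one of the methyl hydrogens. In the product, C5 holds the former H6 and is an aldehyde carbon, while C4 has no bond to it any more. C5-H6 forms. C6-H6 breaks. C4-C5 breaks, and this opens the ring. C6-C4 rises to a double bond. The four reacting atoms C5, C4, C6 and H6 close a ring of four atoms at the transition state, with H6 held between C6 and C5.

The question of the height comes next. The forecaster pictured a roomier cyclic array for the hydrogen shift than the four atoms named above. It reasoned that the small ring weakens the ring bond to be cut, and that the nitrogen next to C4 should support the developing double bond. The forecaster argued that these features would bring the barrier below that of an ordinary fragmentation of this type. It thought that taking a hydrogen from a plain methyl group to a carbonyl carbon should still be costly. The calculation gives a barrier of 73.7 kcal/mol in electronic energy at B97-D3/def2-mSVP in the gas phase (above the reactant as the data set optimised it). On the height, the blind forecast of 45.0 kcal/mol for the barrier in electronic energy at B97-D3/def2-mSVP in the gas phase (above the reactant as the data set optimised it) came out 28.7 kcal/mol too low. The two sides are set against each other by a reaction energy of -0.3 kcal/mol in electronic energy at B97-D3/def2-mSVP in the gas phase (between the two sides as the data set optimised them). For the back reaction the calculation gives a reverse barrier of 74.0 kcal/mol in electronic energy at B97-D3/def2-mSVP in the gas phase (above the product as the data set optimised it).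

The geometry of the saddle point is the next question. The forecaster expected the ring bond to be strongly stretched but not gone, since it held that relief of the small ring would favour cleavage. It expected the hydrogen to sit roughly between its two carbons, somewhat closer to the methyl carbon, because it thought that the aldehyde bond to hydrogen would be slow to build. For reference, the calculation gives C4-C5 at 1.54 Å in the reactant as the data set optimised it and C6-H6 at 1.10 Å. The saddle point shows lengths of 1.32 Å for C5-H6 and 1.50 Å for C6-H6 and 1.84 Å for C4-C5 at the transition state. The guess that the hydrogen would sit closer to the methyl carbon did not hold, as it is closer to the carbonyl carbon. On the ring bond, the forecast of 2.10 Å for C4-C5 came out 0.26 Å too long. On the new bond to hydrogen, the forecast of 1.45 Å for C5-H6 came out 0.13 Å too long, which counts as a hit.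

How far has each bond come at the saddle point? For what follows, charges are IAO charges and bond orders are Wiberg bond orders in the IAO basis, at B3LYP-D3(BJ)/def2-SVP on the data set's geometries. For the two bonds to hydrogen, C5-H6 has made 57% of its change in bond order at the transition state, and C6-H6 has made 64% of its change in bond order. For the ring bond, C4-C5 has made 40% of its change in bond order. The calculation finds that at the transition state, C4-C5 is less advanced than C5-H6, and that at the transition state, C4-C5 is less advanced than C6-H6. The bond that becomes the double bond appears as C6-C4 with a bond order of 1.19 at the transition state. For the position of the saddle point, on average the three forming and breaking bonds stand at 54% of their change in bond order, and the saddle point is central.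

Answer: a barrier of 73.7 kcal/mol in electronic energy at B97-D3/def2-mSVP in the gas phase (above the reactant as the data set optimised it); a central transition state.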